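The question: for the step `C[Si](C)(C)/[C:8]([C:1](F)=[CH2:7])=[CH:2]/[CH3:9]>>C[Si](C)(C)/[C:8](=[C:1](\F)[CH3:7])[CH:2]=[CH2:9]`, how high is the barrier, how long are the two bonds to H9 at the transition state, and where on the path does that transition state stand?

The forecaster could see the structures, the bonds that change, the level and the medium, and it could see no number of the calculation. As drawn, from left to right, this step is a [1,5]-sigmatropic hydrogen shift. In the reactant, C9 is a methyl carbon on C2, and C2 is double-bonded to C8. C8 carries the trimethylsilyl group and is joined to C1, and C1 carries the fluorine and is double-bonded to the methylene carbon C7. H9 leaves C9 and arrives on C7: H9-C9 breaks and H9-C7 forms. In the product, C9 is a methylene end and C7 a methyl carbon, so C9-C2 rises to a double bond, C8-C1 rises to a double bond, C2-C8 drops to a single bond and C1-C7 drops to a single bond.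

The forecaster pictured the hydrogen crossing a ring built from C9, C2, C8, C1, C7 and H9. The forecaster judged that the two sides of the step would differ only slightly in energy, since a methyl group at one end of the chain would become a methyl group at the other. With so small a bias, the transition state should sit central on the path. The forecaster expected H9 to be shared almost equally between C9 and C7 there. Both bonds to H9 should be stretched well beyond a normal carbon-hydrogen length, and the forecaster expected H9-C9 to be a little shorter than H9-C7. The forecaster reasoned that the barrier would arise from carrying the hydrogen across the ring while the pi system was only partly reorganized. The forecaster thought the fluorine and the trimethylsilyl group would change that number only modestly. The silyl group might nudge it up slightly.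

The optimised saddle point has a single imaginary frequency of 1590i cm-1. The new bond comes to H9-C7 measuring 1.10 Å at the product end of the path, and the saddle point has H9-C7 measuring 1.45 Å at the transition state. On this bond, the forecast of 1.48 Å for H9-C7 proved 0.03 Å too long, which counts as a hit. The bond that breaks starts from H9-C9 measuring 1.10 Å at the reactant end of the path and reaches H9-C9 measuring 1.43 Å at the transition state. The forecast of 1.45 Å for H9-C9 proved 0.02 Å too long, which counts as a hit. H9-C7 at the transition state, 1.45 Å, and H9-C9, 1.43 Å, are about the same.

Next comes the electronic structure of the saddle point. Bond orders are Wiberg bond orders in the IAO basis and charges are IAO charges, at B3LYP-D3(BJ)/def2-SVP. The moving hydrogen appears as H9 with a charge of 0.14 e at the reactant end of the path and H9 with a charge of 0.15 e at the transition state. The two bonds to H9 show an H9-C7 bond order of 0.46 and an H9-C9 bond order of 0.46. Along the carbon chain stand a C9-C2 bond order of 1.39 and a C8-C1 bond order of 1.39. The remaining two bonds of the chain show a C2-C8 bond order of 1.44 and a C1-C7 bond order of 1.36. H9-C7 stands at 48% of its change in bond order, and H9-C9 stands at 52% of its change in bond order. On average the two forming and breaking bonds stand at 50% of their change in bond order, with a synchronicity of 0.96 at the transition state. H9-C7 makes up 50% of the stretching of the two forming and breaking bonds in the imaginary mode. H9-C9 and H9-C7 are about equally far along at the transition state, and along the path H9-C9 and H9-C7 change together. The path has a single stage. As to the place of the saddle point on the path, the blind forecast that the transition state would be central holds: the transition state is central.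

The energies remain. Unless the sentence names something else, read every energy as electronic energy at ωB97M-V/def2-TZVP on geometries from B3LYP-D3(BJ)/def2-SVP in the gas phase and every barrier as measured from the reactant at its lowest located minimum. The step has a reaction energy that comes to -1.4 kcal/mol between the reactant and the product, each at its lowest located minimum, in electronic energy at ωB97M-V/def2-TZVP//B3LYP-D3(BJ)/def2-SVP in the gas phase. Two continuum media come next. The barrier, counted from the reactant at its lowest located minimum, moves by 0.0 kcal/mol on the way from the gas phase into the SMD (solvation model based on density) continuum model of acetonitrile, at B3LYP-D3(BJ)/def2-SVP, in electronic energy: the two values count as about the same. The barrier, counted from the reactant at its lowest located minimum, moves by 0.0 kcal/mol on the way from the gas phase into the SMD (solvation model based on density) continuum model of toluene, at B3LYP-D3(BJ)/def2-SVP, in electronic energy: the two values count as about the same. The functionals follow. Level after level on the same structures (the saddle point and the minima on both sides, from B3LYP-D3(BJ)/def2-SVP), the barrier in electronic energy above the reactant at its lowest located minimum in the gas phase reads 33.5 kcal/mol at B3LYP-D3(BJ)/def2-SVP, 31.8 kcal/mol at PBE0-D3(BJ)/def2-SVP, 37.1 kcal/mol at ωB97X-D/6-311+G(d,p), 37.2 kcal/mol at ωB97X-D/def2-TZVP and 37.6 kcal/mol at ωB97M-V/def2-TZVP. For the height of the climb, the blind forecast of 36.0 kcal/mol for the barrier in electronic energy above the reactant at its lowest located minimum at ωB97M-V/def2-TZVP//B3LYP-D3(BJ)/def2-SVP in the gas phase proved 1.6 kcal/mol too low, which counts as a hit.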